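`CC(=O)/[CH:1]=[CH:7]/[O:6][CH2:5]/[CH:4]=[CH:8]\C>>CC(=O)[C@H:1]([C@H:8](C)[CH:4]=[CH2:5])[CH:7]=[O:6]`

Which has come furthest at the transition state: the breaking bond between the ether oxygen and its allylic methylene carbon, or the forming bond between the carbon next to the ketone and the methyl-bearing alkene carbon?

The starting material `CC(=O)/[CH:1]=[CH:7]/[O:6][CH2:5]/[CH:4]=[CH:8]\C` is an allyl vinyl ether: a crotyl group hangs on an oxygen whose other arm is an alkene joined to an acetyl group. The product `CC(=O)[C@H:1]([C@H:8](C)[CH:4]=[CH2:5])[CH:7]=[O:6]` holds an aldehyde, a ketone and a terminal vinyl group. C1-C8 forms and O6-C5 breaks, and the reacting atoms make a ring of six in a chair shape.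

In the order reactant end of the path, transition state, product end, the bonds that change have these Wiberg orders (IAO basis, at B3LYP-D3(BJ)/def2-SVP): C1-C8 0.00, 0.24, 0.92; O6-C5 0.91, 0.35, 0.00; C7-O6 1.14, 1.48, 1.94; C5-C4 1.03, 1.43, 1.97; C1-C7 1.70, 1.40, 0.97; C4-C8 1.91, 1.49, 1.02.

For the ether link from O6 to the allylic methylene C5 and the new link from C1, beside the acetyl group, to the methyl-bearing C8, the calculation finds that of the bonds that form or break, O6-C5, which breaks, has come furthest at the transition state, 62% of its change in bond order, and C1-C8, which forms, least, 26%.

A synchronicity of 1 would mean that the bonds that form or break (C1-C8 and O6-C5) have all gone through the same share of their change in bond order at the transition state; it is 0.58, and the bonds that only change their order are not counted in it.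

In the mode that belongs to the single imaginary frequency of 344i cm-1 at the transition state, O6-C5 has the largest share of the stretching of the two forming and breaking bonds: 60%.

Again reactant end, transition state, product end of the path: the labelled atoms' IAO charges, at B3LYP-D3(BJ)/def2-SVP, in e: C1 -0.28, -0.26, -0.20; C7 0.13, 0.17, 0.27; O6 -0.30, -0.42, -0.36; C5 -0.04, -0.12, -0.29; C4 -0.17, -0.17, -0.12; C8 -0.10, -0.02, -0.07.

O6 is the ether oxygen of the starting material and the aldehyde oxygen of the product, bonded to the vinyl carbon C7 throughout; on the way to the transition state O6 has become more negative by 0.12 e: the largest such shift among the labelled atoms.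

Reactant end of the path, transition state, product end: in that order, the sum of the Wiberg orders of the changing bonds that end at one atom: O6 (O6-C5 and C7-O6): 2.05, 1.83, 1.94, the transition state's the lowest of the three.

For this chair through the allyl vinyl ether, the computed climb is a barrier in electronic energy above the reactant at its lowest located minimum at ωB97M-V/def2-TZVP//B3LYP-D3(BJ)/def2-SVP in the gas phase that comes to 32.6 kcal/mol.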